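`N#Cc1ccc([C@H:6]([CH:5]=[CH2:3])[O:8][C:2]#[N:7])cc1`

Six atoms make up the ring of reacting atoms at the saddle point: C3, C5, C6, O8, C2 and N7. What has to be known about them before any energy is asked for? Start from the reactant, `N#Cc1ccc([C@H:6]([CH:5]=[CH2:3])[O:8][C:2]#[N:7])cc1`. C6 carries the cyanophenyl ring, the vinyl group made of C5 and C3, and the oxygen O8 of a cyanate group, in which O8 is joined to C2 and C2 is triply bonded to N7. The product is `N#Cc1ccc(/[CH:6]=[CH:5]/[CH2:3][N:7]=[C:2]=[O:8])cc1`. Reading one drawing against the other gives the changes. N7-C3 forms, and O8-C6 breaks. C6-C5 rises to a double bond, while C5-C3 drops to a single bond. C2-O8 rises to a double bond, and N7-C2, drawn triple at the start, is drawn double at the end. The cyanate has become an isocyanate, bound through nitrogen at the other end of the allyl unit.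

Where do the structures come from? The saddle point and the minima on both sides were optimised at B3LYP-D3(BJ)/def2-SVP in the gas phase; each further level is a single point on those structures. Before any energy enters, the convention must be fixed: energies are given in electronic energy at B3LYP-D3(BJ)/def2-SVP in the gas phase, unless something else is named, and a barrier is counted from the minimum at the reactant end of the path.

How much of a quoted barrier belongs to the level named beside it? What does each change of level do to this one saddle point?

The sceptic asks for the shifts one at a time, beginning where only the dispersion term is left off: going from B3LYP-D3(BJ)/def2-SVP to B3LYP/def2-SVP//B3LYP-D3(BJ)/def2-SVP, in electronic energy in the gas phase, raises the barrier, counted from the minimum at the reactant end of the path, by 1.4 kcal/mol. Next in the series, going from B3LYP-D3(BJ)/def2-SVP to M06-2X/6-31G(d)//B3LYP-D3(BJ)/def2-SVP, in electronic energy in the gas phase, raises the barrier, counted from the minimum at the reactant end of the path, by 8.7 kcal/mol. With the other basis set under the same name, going from B3LYP-D3(BJ)/def2-SVP to M06-2X/def2-TZVP//B3LYP-D3(BJ)/def2-SVP, in electronic energy in the gas phase, raises the barrier, counted from the minimum at the reactant end of the path, by 7.3 kcal/mol. Then come the two range-separated names. For one of them, going from B3LYP-D3(BJ)/def2-SVP to ωB97M-V/def2-TZVP//B3LYP-D3(BJ)/def2-SVP, in electronic energy in the gas phase, raises the barrier, counted from the minimum at the reactant end of the path, by 5.5 kcal/mol. For the other, going from B3LYP-D3(BJ)/def2-SVP to ωB97X-D/def2-SVP//B3LYP-D3(BJ)/def2-SVP, in electronic energy in the gas phase, raises the barrier, counted from the minimum at the reactant end of the path, by 7.2 kcal/mol.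

And how high does the saddle point stand in each case? In the same order of levels, keeping the structures of the saddle point and of the minima on both sides as B3LYP-D3(BJ)/def2-SVP gave them, the barrier in electronic energy above the minimum at the reactant end of the path in the gas phase is 10.0 kcal/mol at B3LYP-D3(BJ)/def2-SVP, 11.3 kcal/mol at B3LYP/def2-SVP, 18.7 kcal/mol at M06-2X/6-31G(d), 17.3 kcal/mol at M06-2X/def2-TZVP, 15.5 kcal/mol at ωB97M-V/def2-TZVP and 17.2 kcal/mol at ωB97X-D/def2-SVP.

What of the energy between the two ends of the path? For the geometry's own level the calculation finds a -35.4 kcal/mol reaction energy in electronic energy between the minima at the two ends of the path at B3LYP-D3(BJ)/def2-SVP in the gas phase. Beside it stands a -36.7 kcal/mol reaction energy in electronic energy between the minima at the two ends of the path at B3LYP/def2-SVP//B3LYP-D3(BJ)/def2-SVP in the gas phase. The next two entries are a -28.3 kcal/mol reaction energy in electronic energy between the minima at the two ends of the path at M06-2X/6-31G(d)//B3LYP-D3(BJ)/def2-SVP in the gas phase and a -29.0 kcal/mol reaction energy in electronic energy between the minima at the two ends of the path at M06-2X/def2-TZVP//B3LYP-D3(BJ)/def2-SVP in the gas phase. The series closes with a -29.3 kcal/mol reaction energy in electronic energy between the minima at the two ends of the path at ωB97M-V/def2-TZVP//B3LYP-D3(BJ)/def2-SVP in the gas phase and a -35.3 kcal/mol reaction energy in electronic energy between the minima at the two ends of the path at ωB97X-D/def2-SVP//B3LYP-D3(BJ)/def2-SVP in the gas phase.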